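What sits on the reacting atoms of `C[c:9]1[n:4][n:1](-c2ccncc2)[c:6](=O)[o:7]1`? The five-membered ring runs from C9 through N4, N1, C6 and O7 back to C9. C9 carries a methyl group. N1 carries a pyridine ring, attached through the carbon across from the pyridine nitrogen. C6 carries a carbonyl oxygen, which bears no label. N4 and O7 carry nothing outside the ring. N4 is bonded to C9 and N1, and O7 is bonded to C9 and C6.

What do the two sides of the reaction look like? The reaction as drawn runs `C[c:9]1[n:4][n:1](-c2ccncc2)[c:6](=O)[o:7]1>>C[C:9]#[N+:4][N-:1]c1ccncc1.O=[C:6]=[O:7]`. As drawn, from left to right, this step is a loss of carbon dioxide from a 1,3,4-oxadiazol-2(3H)-one to a nitrile imine.

Which bonds break? Two bonds break, C9-O7 and N1-C6. They share no atom. C6 and O7 are bonded to each other and lie between these two bonds in the ring, and they leave as one unit, with the carbonyl oxygen still on C6. The other unit holds C9, N4 and N1 with their groups. No new bond forms between atoms that were apart in the reactant.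

What becomes of the bonds that remain? C6-O7 rises to a double bond: in carbon dioxide, `O=[C:6]=[O:7]`, C6 is bonded to O7 and to the former carbonyl oxygen, and each link is drawn double. C9-N4 remains and is drawn as a triple bond in the nitrile imine, `C[C:9]#[N+:4][N-:1]c1ccncc1`. N4 stays bonded to N1, and the chain of the product runs from the methyl group through C9 and N4 to N1.

Where do the formal charges stand? The reactant and carbon dioxide are drawn with none. The nitrile imine is drawn with a formal plus charge on N4 and a formal minus charge on N1.

How many neighbours does each atom of that chain have? C9 has three in the reactant and two in the product: the methyl carbon and N4. N1 has three in the reactant, namely N4, C6 and the pyridine carbon, and two in the product. N4 has two on each side. The methyl group stays on C9 and the pyridine ring stays on N1.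

Energies are electronic, at B3LYP-D3(BJ)/def2-SVP in the gas phase, counted from the minimum at the reactant end of the path; how far a bond has come means the share made of its change in Wiberg bond order between the path's two ends. The step has a barrier of 53.3 kcal/mol and a reaction energy of +37.0 kcal/mol. At the saddle point C9-O7 measures 2.27 Å (bond order 0.16) and N1-C6 measures 1.78 Å (bond order 0.51).

70%: so far, on the mean, the two breaking bonds have come at the saddle point; over 44 steps of the class, computed alike, the median is 70%, and the middle eight tenths run from 68% to 70%: this step lies at the upper edge of that span, within a point of its end. Halved at the median of their reaction energies, +37.1 kcal/mol, these steps show a median of 70% at the saddle points of the less uphill half and of 70% in the other half: within a point of each other: in this class the two halves do not part; this step is of the less uphill half. Its class beside two others computed alike, in the order of their median reaction energies; each gives that median and the median of how far the bonds have come at the saddle points: a loss of carbon dioxide from a dioxazolone to an isocyanate (the Lossen type), 206 steps: -46.1 kcal/mol, 45%; a 1,3-shift of a silyl group from carbon to oxygen, 56 steps: -7.7 kcal/mol, 54%; this step's class, 44 steps: +37.1 kcal/mol, 70%. Over the steps of this step's class the bond in C9-O7's place is the further along at the saddle point in 98 of every 100, the one in N1-C6's place in 0; in 2 the two are level or no call can be made; in this step C9-O7 is the further along. Eight of ten or more of the steps of this step's class keep within 2 points of its median; allow for as much on a next step of the class.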